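On seeing the two molecules, the forecaster thought of a ring closure between a four-carbon chain of alternating double bonds and an alkene. Partner A is `[CH2:3]=[CH:9]/[CH:8]=[CH:6]/N(C)C`, which bears C3, C6, C8 and C9, and partner B is `[CH2:1]=[CH:4]C=O`, which bears C1 and C4. As drawn, partner A carries a dimethylamino group on C6 and partner B carries a formyl group on C4. The bonds C3-C4 and C6-C1 form, and a six-membered ring results. C9-C8 rises to a double bond. C3-C9, C8-C6 and C4-C1 each drop to a single bond.

The forecaster reasoned that the amino group would push electron density through the chain onto C3. It reasoned that the formyl group would make C1 the carbon hungriest for electrons, and that C4 would be less so. To the forecaster such a push-pull pair should react with a low barrier. The forecaster argued that the pairing asked about was the crossed one, and that the climb should therefore be higher than the best this pair could manage. With the matching compromised, the two new bonds were expected to be close to equal in length. The forecaster expected C3-C4 to be the shorter one, since it thought C3 would carry the nucleophilic character, and it expected C6-C1 to trail. Both contacts should still be long at the top of the climb, and the forecaster pictured an early transition state.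

Now to the optimised saddle point, where the reacting atoms form a ring of six atoms in the exo arrangement, with the formyl group s-cis to the C4-C1 double bond. It shows a single imaginary frequency of 480i cm-1, and the path has a single stage. Its geometry has C3-C4 measuring 2.23 Å at the transition state. The forecast of 2.20 Å for C3-C4 was 0.03 Å too short, which counts as a hit. The other new contact appears as C6-C1 measuring 2.12 Å. For this bond, the forecast of 2.32 Å for C6-C1 was 0.20 Å too long. The guess that C3-C4 would be the shorter of the new bonds does not hold: C6-C1 is shorter.

How far have the new bonds come at that point? A word on definitions: the bond orders are of Wiberg's kind, in the IAO basis and the charges are IAO charges, at B3LYP-D3(BJ)/def2-SVP. By that count, C3-C4 has covered 37% of the way to its product bond order at the transition state, and C6-C1 has covered 42% of the way to its product bond order. As a summary figure, on average the two forming bonds stand at 40% of their change in bond order. On the position of the saddle point, the blind forecast that the transition state would be early holds: the transition state is early.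

What about the shift of electrons between the two molecules? In the calculation, partner A has given up 0.18 e of charge at the transition state.

That leaves the energies. A note on conventions: what follows is enthalpy at ωB97M-V/def2-TZVP on geometries from B3LYP-D3(BJ)/def2-SVP in the gas phase wherever nothing else is named, with each barrier counted from the separated molecules. The ring closure comes with a reaction energy of -33.9 kcal/mol in enthalpy between the separate, relaxed molecules of the two sides at ωB97M-V/def2-TZVP//B3LYP-D3(BJ)/def2-SVP in the gas phase. The cost of reshaping the two molecules is split as follows: the 22.9 kcal/mol of electronic energy to distort partner A, the 14.3 kcal/mol of electronic energy to distort partner B and the electronic interaction energy of -24.6 kcal/mol between them add up to the barrier of 12.6 kcal/mol in electronic energy above the separated molecules at B3LYP-D3(BJ)/def2-SVP in the gas phase. The height of the climb depends on the method: with the saddle point and the minima on both sides kept as optimised at B3LYP-D3(BJ)/def2-SVP, the barrier in enthalpy above the separated molecules in the gas phase comes to 13.7 kcal/mol at B3LYP-D3(BJ)/def2-SVP, 23.6 kcal/mol at B3LYP/6-31G(d), 14.2 kcal/mol at PBE0-D3(BJ)/def2-TZVP, 19.5 kcal/mol at ωB97X-D/6-311+G(d,p) and 19.9 kcal/mol at ωB97M-V/def2-TZVP. Against the final value of that series, the blind forecast of 13.0 kcal/mol for the barrier in enthalpy above the separated molecules at ωB97M-V/def2-TZVP//B3LYP-D3(BJ)/def2-SVP in the gas phase was 6.9 kcal/mol too low.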